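We begin at the reactant end of the path, with both molecules written on the board exactly as drawn and every bond still in its place: `CC/[CH:6]=[N+:7](/C)[O-:9].c1coc(C[C:1]#[CH:2])n1>>CC[C@@H:6]1[N:7](C)[O:9][C:1](Cc2ncco2)=[CH:2]1`. As drawn, from left to right, this step is a 1,3-dipolar cycloaddition of a nitrone to an alkyne.

Let us walk slowly through the left-hand side. In the nitrone, C6 carries an ethyl group and one hydrogen, and a double bond joins it to N7. N7 carries a methyl group and the formal positive charge, and a single bond joins it to O9, which carries the formal negative charge. That gives us a chain of three atoms: C6, N7, O9. In the alkyne, C1 and C2 share a triple bond. C2 is the terminal carbon and bears a hydrogen. C1 bears a methylene group, and that methylene leads on to a five-membered ring holding one oxygen and one nitrogen. This ring is drawn alike on both sides of the arrow.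

Now the right-hand side. Two bonds form, C6-C2 and O9-C1. The chain of three and the pair C1, C2 make up a five-membered ring in the drawn product. C6-N7 drops to a single bond, C2-C1 is drawn double there, and the formal charges on N7 and O9 are gone.

So much for the drawing. We need two conventions for the numbers. For the energies: the setting, unless another is named: electronic energy, B3LYP-D3(BJ)/def2-SVP, the gas phase, with a barrier measured from the complex of the two partners. For the bonds: by bond order is meant the Wiberg bond order in the IAO basis, by charge the IAO charge.

Our eyes go to the pairs C6 and C2, O9 and C1: once 4% of the stretch of the path in which the bonds change lies behind, the electronic energy at B3LYP-D3(BJ)/def2-SVP in the gas phase has come to 12.0 kcal/mol above the complex of the two partners; C6-C2 measures 2.65 Å (bond order 0.06), O9-C1 measures 2.51 Å (0.06).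

Where does the transition state lie? The transition state lies at 40% of the stretch of the path in which the bonds change.

How high does the path go? The calculation finds a 19.3 kcal/mol barrier in electronic energy above the complex of the two partners at B3LYP-D3(BJ)/def2-SVP in the gas phase. Beside it stands a 20.0 kcal/mol barrier in electronic energy above the complex of the two partners at ωB97M-V/def2-TZVP//B3LYP-D3(BJ)/def2-SVP in the gas phase.

How far have the bond changes come at that saddle point? Judged by how far the bond changes have come at the transition state, 30% on average (under 40% early, over 60% late), the transition state is early; the per cent of the stretch says where it lies on the way, which is another measure.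

The path has a single stage.

Now we look again at C6-C2 and O9-C1: once 97% of the stretch of the path in which the bonds change lies behind, the electronic energy at B3LYP-D3(BJ)/def2-SVP in the gas phase has come to 25.8 kcal/mol below the complex of the two partners; C6-C2 measures 1.58 Å (bond order 0.96), O9-C1 measures 1.48 Å (0.95).

Note that the point at 97% of that stretch is not the path's end: its energy stands 14.2 kcal/mol above the minimum at the product end of the path. The whole step comes out at a -40.0 kcal/mol reaction energy in electronic energy between the minima at the two ends of the path at B3LYP-D3(BJ)/def2-SVP in the gas phase.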